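`Cl/[CH:1]=[CH:5]/[CH2:8][N:9]=[N+:6]=[N-:7]>>Cl[C@H:1]([N:7]=[N+:6]=[N-:9])[CH:5]=[CH2:8]`

`O=[N+]([O-])c1cccc(/[CH:1]=[CH:5]/[CH2:8][N:9]=[N+:6]=[N-:7])c1>>O=[N+]([O-])c1cccc([C@H:1]([N:7]=[N+:6]=[N-:9])[CH:5]=[CH2:8])c1`

One class holds both reactions shown: taken from left to right as drawn, either one is a [3,3]-sigmatropic shift of an allylic azide (Winstein rearrangement).

The one change between the chloro member and the 3-nitrophenyl member is the group on C1: a chlorine atom in the chloro member, a benzene ring bearing a nitro group in the 3-nitrophenyl member. On the left-hand side of each reaction stands a three-carbon chain with C1 and C5 joined by a double bond. C8 at the other end is a methylene carbon, and it carries the azide through N9, with N6 in the middle of the three nitrogens and N7 at the free end. On the right-hand side stands an isomer of that molecule. The azide is now bonded to C1 through N7, and N9 is the free end. C1 carries its group, one hydrogen and the azide, and is drawn as a stereocentre; C8 is now the terminal methylene carbon of the double bond. The right-hand side has a new bond, N7-C1, and N9-C8 is gone. C8-C5 rises to a double bond and C5-C1 drops to a single bond. In both members the group sits on C1, an atom whose bonds change, on each side of the reaction. In the chloro member the chlorine atom is bonded to C1 directly. In the 3-nitrophenyl member a ring carbon is bonded to C1, and the nitro group stands further off, at the meta position of that ring.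

Two reaction energies within 1.0 kcal/mol of each other are too close to call; otherwise the more negative one is named as the lower; the same structures, those optimised in the gas phase, are used in both media; one definition serves both members: right-hand side less left-hand side, taken between the reactant and the product, each at its lowest located minimum; only the medium changes; the reaction energies stay electronic and at B3LYP-D3(BJ)/def2-SVP.

For the reaction energy in the gas phase the calculation returns -0.6 kcal/mol for the chloro member and 4.2 kcal/mol for the 3-nitrophenyl member; the chloro member's reaction energy is the lower of the two, by 4.8 kcal/mol.

Taken in a conductor-like polarizable continuum model of toluene, the reaction energy is -0.3 kcal/mol in the chloro member's case and 4.9 kcal/mol in the 3-nitrophenyl member's; the difference comes to 5.2 kcal/mol, and the lower value belongs to the chloro member.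

The difference, the 3-nitrophenyl member's reaction energy less the chloro member's, is what a formal exchange would cost or give: the 3-nitrophenyl member's reaction forwards together with the chloro member's backwards.

The shifts from the gas phase to the conductor-like model of toluene are +0.3 kcal/mol (the chloro member) and +0.7 kcal/mol (the 3-nitrophenyl member); the difference reads +4.8 kcal/mol in the gas phase and +5.2 kcal/mol in the conductor-like model of toluene and so changes by 0.4 kcal/mol.

From 50 reactions of this class 71 pairs were formed and counted: the median sizes are 0.4 kcal/mol for the shift of a reaction energy and 0.4 kcal/mol for the change of a difference; in eight pairs out of ten the change stays at 0.8 kcal/mol or less; for the 51 pairs that can be ranked in the gas phase, the ranking in the conductor-like model of toluene is the same in 49, reversed in none and too close to call in 2; this pair was itself counted.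

If a further pair from the class is to be judged, take the difference in the conductor-like model of toluene to be its value in the gas phase: within 0.8 kcal/mol of that value eight times out of ten; in 49 of the 51 ranked pairs the lower member stays the same; here the difference is no steadier than a single reaction energy, whose median shift is 0.4 kcal/mol against 0.4 kcal/mol; the 0.8 kcal/mol reflects how the differences scatter, not how accurate the continuum model is.

Held against that rule, this pair's difference changes by 0.4 kcal/mol, within the rule's 0.8 kcal/mol; the ranking is the same both times: the chloro member lies lower in the gas phase and in the conductor-like model of toluene.

How often such an estimate holds was counted on some computed cases of the class; for further cases it may hold less often.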